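Student: How close can somebody come to the barrier and the transition state of this ring opening from the drawn structures alone?

Tutor: Let us begin with what the forecaster could see. It had the reactant `C=C(O)[C:9]1=[CH:2][CH:8](N)[CH2:1]1`, the product `C=C(O)[C:9](/[CH:2]=[CH:8]/N)=[CH2:1]`, the list of bonds that change, the method and the medium. It saw no energy, no length and no bond order from the calculation.

The drawing itself says a good deal. The ring has four atoms: C9, C2, C8 and C1. C8 carries the amino group, C1 is a methylene carbon, and C9 carries the side chain with the hydroxyl group. C8-C1 breaks, and with that the ring is open. C9-C2 drops to a single bond. C8-C2 rises to a double bond, and C1-C9 rises to a double bond as well. In the product the nitrogen stands trans across the new double bond of C8 and C2.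

From there the forecaster reasoned that the lone pair of the amino group should mix with the orbital of the breaking bond as that bond lengthens. It reasoned that this mixing would stabilise the transition state, so the barrier should lie below that of a ring without substituents. The forecaster thought the opening would release energy. It expected the saddle point to come before the bond had stretched very far, so it guessed a breaking bond slightly shorter than it thought typical for openings of this kind.

Now to the calculation, starting with geometry. The bond that is to break starts as C8-C1 at 1.59 Å at the reactant end of the path, and the calculation then gives C8-C1 at 2.14 Å at the transition state. To say how far the bonds have come, one convention is needed: charges are IAO charges and bond orders are Wiberg bond orders in the IAO basis, at B3LYP-D3(BJ)/def2-SVP. The saddle point shows C8-C1 with a bond order of 0.53 at the transition state and C9-C2 with a bond order of 1.54. The two bonds that take up double-bond character appear as C8-C2 with a bond order of 1.23 and C1-C9 with a bond order of 1.27. By this measure, C8-C1 has made 48% of its change in bond order. As for the course of the opening, the path has a single stage.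

The charges at the two carbons that part come next. The calculation gives a charge of 0.02 e on C8 at the reactant end of the path and a charge of -0.27 e on C1. At the saddle point it gives a charge of 0.02 e on C8 at the transition state and a charge of -0.36 e on C1.

Only now do we need energies, and here too a convention comes in: energies are given in electronic energy at ωB97M-V/def2-TZVP//B3LYP-D3(BJ)/def2-SVP in the gas phase, unless something else is named, and a barrier is counted from the minimum at the reactant end of the path. For the climb the calculation gives a 25.3 kcal/mol barrier in electronic energy above the minimum at the reactant end of the path at ωB97M-V/def2-TZVP//B3LYP-D3(BJ)/def2-SVP in the gas phase. For the whole step it gives a reaction energy of -7.8 kcal/mol in electronic energy between the minima at the two ends of the path at ωB97M-V/def2-TZVP//B3LYP-D3(BJ)/def2-SVP in the gas phase.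

That leaves the three items to be checked one by one. On the length of the breaking bond: the blind forecast of 2.08 Å for C8-C1 at the transition state came out 0.06 Å too short, which counts as a hit. On the place of the saddle point along the path: the blind forecast that the transition state would be early does not hold: the saddle point is central. On the height of the barrier: the blind forecast of 23.0 kcal/mol for the barrier in electronic energy above the minimum at the reactant end of the path at ωB97M-V/def2-TZVP//B3LYP-D3(BJ)/def2-SVP in the gas phase came out 2.3 kcal/mol too low.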